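Look at the groups around the reacting atoms in `CO/[CH:2]=[CH:9]/[C:8](C)=[N+:4]=[N-:3]>>CO[C@@H:2]1[CH:9]=[C:8](C)[N:4]=[N:3]1`. A methoxy group sits on C2, a methyl group sits on C8, and C8 also carries the two nitrogens N4 and N3, while C9 joins C2 to C8. What must change? C2-N3 forms, and the chain closes on itself. The product holds a five-membered ring. C2-C9 drops to a single bond, C9-C8 rises to a double bond, and C8-N4 drops to a single bond. The step drawn here, read from left to right, is a 1,5-electrocyclisation of a vinyldiazo compound to a 3H-pyrazole.

Now, where do the energies come from? The saddle point and the minima on both sides were optimised at B3LYP-D3(BJ)/def2-SVP, and each other level you meet below is a single point on those same structures. So two questions are open. How high is the barrier, and how far does its number differ from level to level?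

Here the level is B3LYP-D3(BJ)/def2-SVP in the gas phase, energies are told in electronic energy and a barrier is measured from the reactant at its lowest located minimum, save where something else is named. For this step you get a barrier that comes to 25.4 kcal/mol in electronic energy above the reactant at its lowest located minimum at B3LYP-D3(BJ)/def2-SVP in the gas phase. Between its two ends the calculation has a -1.7 kcal/mol reaction energy in electronic energy between the reactant and the product, each at its lowest located minimum at B3LYP-D3(BJ)/def2-SVP in the gas phase.

Keep the basis set and take another functional. What do you find? You now have a barrier that comes to 25.9 kcal/mol in electronic energy above the reactant at its lowest located minimum at PBE0-D3(BJ)/def2-SVP//B3LYP-D3(BJ)/def2-SVP in the gas phase. Beside it stands a -5.8 kcal/mol reaction energy in electronic energy between the reactant and the product, each at its lowest located minimum at PBE0-D3(BJ)/def2-SVP//B3LYP-D3(BJ)/def2-SVP in the gas phase. With B3LYP-D3(BJ)/def2-SVP as the reference, PBE0-D3(BJ)/def2-SVP//B3LYP-D3(BJ)/def2-SVP moves the barrier, counted from the reactant at its lowest located minimum, by no more than 0.5 kcal/mol, in electronic energy in the gas phase: the two values count as about the same.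

On that same basis set, try one more functional. This time you meet a barrier that comes to 27.0 kcal/mol in electronic energy above the reactant at its lowest located minimum at ωB97X-D/def2-SVP//B3LYP-D3(BJ)/def2-SVP in the gas phase. With it comes a -7.4 kcal/mol reaction energy in electronic energy between the reactant and the product, each at its lowest located minimum at ωB97X-D/def2-SVP//B3LYP-D3(BJ)/def2-SVP in the gas phase. With B3LYP-D3(BJ)/def2-SVP as the reference, ωB97X-D/def2-SVP//B3LYP-D3(BJ)/def2-SVP gives a barrier, counted from the reactant at its lowest located minimum, that is 1.6 kcal/mol higher, in electronic energy in the gas phase.

Stay with that functional and take the basis sets one after another. What comes next? The step shows a barrier that comes to 26.9 kcal/mol in electronic energy above the reactant at its lowest located minimum at ωB97X-D/def2-TZVP//B3LYP-D3(BJ)/def2-SVP in the gas phase. Its two ends are separated by a -7.9 kcal/mol reaction energy in electronic energy between the reactant and the product, each at its lowest located minimum at ωB97X-D/def2-TZVP//B3LYP-D3(BJ)/def2-SVP in the gas phase. With B3LYP-D3(BJ)/def2-SVP as the reference, ωB97X-D/def2-TZVP//B3LYP-D3(BJ)/def2-SVP gives a barrier, counted from the reactant at its lowest located minimum, that is 1.5 kcal/mol higher, in electronic energy in the gas phase.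

And one basis set further on? There you have a barrier that comes to 25.8 kcal/mol in electronic energy above the reactant at its lowest located minimum at ωB97X-D/6-311+G(d,p)//B3LYP-D3(BJ)/def2-SVP in the gas phase. Alongside stands a -9.6 kcal/mol reaction energy in electronic energy between the reactant and the product, each at its lowest located minimum at ωB97X-D/6-311+G(d,p)//B3LYP-D3(BJ)/def2-SVP in the gas phase. With B3LYP-D3(BJ)/def2-SVP as the reference, ωB97X-D/6-311+G(d,p)//B3LYP-D3(BJ)/def2-SVP moves the barrier, counted from the reactant at its lowest located minimum, by no more than 0.4 kcal/mol, in electronic energy in the gas phase: the two values count as about the same.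

Finally, return to the functional of the optimisation and give it another basis set. You arrive at a barrier that comes to 23.2 kcal/mol in electronic energy above the reactant at its lowest located minimum at B3LYP-D3(BJ)/6-31G(d)//B3LYP-D3(BJ)/def2-SVP in the gas phase. Next to it comes a -5.5 kcal/mol reaction energy in electronic energy between the reactant and the product, each at its lowest located minimum at B3LYP-D3(BJ)/6-31G(d)//B3LYP-D3(BJ)/def2-SVP in the gas phase. With B3LYP-D3(BJ)/def2-SVP as the reference, B3LYP-D3(BJ)/6-31G(d)//B3LYP-D3(BJ)/def2-SVP gives a barrier, counted from the reactant at its lowest located minimum, that is 2.2 kcal/mol lower, in electronic energy in the gas phase.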